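`C[O:1][CH:9](C)[C:4](C)(N)[CH3:6]`

Start with what sits where on the drawing. C4 carries the amino group and two methyl groups, one of which is C6. Next door, C9 carries a hydrogen, a methyl group and the methoxy group, bound through its oxygen O1. The reaction as drawn is `C[O:1][CH:9](C)[C:4](C)(N)[CH3:6]>>C[O:1][C:4](C)(N)[CH:9](C)[CH3:6]`. Read across the arrow, the methyl group C6 and the methoxy group have swapped carbons. So C4-C6 breaks and C9-O1 breaks, while C9-C6 forms and C4-O1 forms. That makes two bonds lost and two new bonds, and the link between the two carbons stays in place on both sides. The amino group and the remaining methyl groups stay where they were, which puts the nitrogen and the oxygen on the same carbon in the product.

The forecaster reasoned that the lone pair on the amino nitrogen would support positive charge on C4 better than anything on C9 could. It reasoned that the loss of C6 from C4 should then cost little. The forecaster pictured O1 swinging toward C4 with C9-O1 still largely intact. It concluded that C4-C6 would change before C9-O1 and that the path would show two stages. It expected the transition state to be late, since the breaking of C9-O1 and the forming of C4-O1 should carry the main structural change and the product should be somewhat more stable, though it was mistaken to count that stability as a reason: by Hammond's postulate a more stable product points to an earlier transition state. The forecaster judged the exchange costly, since two single bonds should be stretching at once. It thought the amino group would lower that cost but would not make it cheap.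

Now for the calculation. Unless something else is named, an energy here is an electronic energy at B3LYP-D3(BJ)/def2-SVP in the gas phase, and a barrier is counted from the minimum at the reactant end of the path. Bond orders are Wiberg bond orders in the IAO basis and charges are IAO charges. Keep an eye on C4-C6 and C9-O1: at 24% of the stretch of the path in which the bonds change the electronic energy at B3LYP-D3(BJ)/def2-SVP in the gas phase is 77.7 kcal/mol above the minimum at the reactant end of the path, with C9-C6 at 2.25 Å (bond order 0.18), C4-O1 at 2.46 Å (0.03), C4-C6 at 2.13 Å (0.53), C9-O1 at 1.86 Å (0.56). The forecaster's picture of O1 swinging toward C4 with C9-O1 still largely intact does not hold: C9-O1 is already well stretched while C4-O1 has barely begun to form.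

Where does the transition state lie? The transition state comes at 36% of the stretch of the path in which the bonds change. The blind forecast that the transition state would be late does not hold: judged by how far the bond changes have come at the transition state, 47% on average (under 40% early, over 60% late), the transition state is central; the per cent of the stretch says where it lies on the way, which is another measure. And the two new bonds at that point? At the transition state, C9-C6 is further along than C4-O1.

Then how high is the pass? The calculation arrives at a barrier in electronic energy above the minimum at the reactant end of the path at ωB97M-V/def2-TZVP//B3LYP-D3(BJ)/def2-SVP in the gas phase that comes to 91.1 kcal/mol. The path's own figure is a barrier in electronic energy above the minimum at the reactant end of the path at B3LYP-D3(BJ)/def2-SVP in the gas phase that comes to 86.5 kcal/mol. The blind forecast of 45.0 kcal/mol for the barrier in electronic energy above the minimum at the reactant end of the path at B3LYP-D3(BJ)/def2-SVP in the gas phase lies 41.5 kcal/mol under the calculated value.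

Do the bonds change together or one after the other? Along the path C4-C6 changes before C4-O1. C4-C6 reaches half of its change at 26% of the stretch of the path in which the bonds change, and C4-O1 reaches half of its change at 70% of that stretch. As for the sequence of C4-C6 and C9-O1, the blind forecast that C4-C6 would change before C9-O1 along the path stays open: the calculation does not settle it. Regarding the shape of the path, the forecast that the path would run in two stages does not hold: the path runs in one stage.

Turn now to C9-C6 and C4-O1: at 100% of the stretch of the path in which the bonds change the electronic energy at B3LYP-D3(BJ)/def2-SVP in the gas phase is 14.7 kcal/mol above the minimum at the reactant end of the path, with C9-C6 at 1.53 Å (bond order 1.01), C4-O1 at 1.73 Å (0.71), C4-C6 at 2.55 Å (0.00), C9-O1 at 2.43 Å (0.01). The point at 100% of that stretch is not the path's end: its energy stands 17.9 kcal/mol above the minimum at the product end of the path. The step has a reaction energy in electronic energy between the minima at the two ends of the path at B3LYP-D3(BJ)/def2-SVP in the gas phase that comes to -3.2 kcal/mol.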